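In `COC(=O)C[N+:4](=[CH2:3])[O-:6]` the nitrogen N4 carries O6, the methylene end C3 and a (methoxycarbonyl)methyl group, whose ester stands one methylene away from N4. In `CC[N+:4](=[CH2:3])[O-:6]` the same nitrogen carries an ethyl group instead. The partner of both is `O=[N+]([O-])/[CH:2]=[CH:7]/C(F)(F)F`, with a nitro group on C2 and a trifluoromethyl group on C7.

Which bonds must form? The drawn reaction of the ester member is `COC(=O)C[N+:4](=[CH2:3])[O-:6].O=[N+]([O-])/[CH:2]=[CH:7]/C(F)(F)F>>COC(=O)C[N:4]1[CH2:3][C@@H:2]([N+](=O)[O-])[C@H:7](C(F)(F)F)[O:6]1`. C3-C2 and O6-C7 are the two new bonds, and they close a ring of five atoms that contains N4. The varied group therefore stands on an atom that gains no new bond, right next to the two dipole atoms that each gain one.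

What should that group do to the barrier? From the structures one would expect the filled orbital of the dipole to feed the empty orbital of the alkene. Ethyl should enrich N4 and through it C3 and O6. The ester should drain density from the dipole. The forecaster judged that contact between the ester arm and the alkene's groups would offset part of this drain. The forecaster concluded that the ethyl member would have the lower barrier, and it guessed a size for the gap.

Energies are given in electronic energy at ωB97M-V/def2-TZVP//B3LYP-D3(BJ)/def2-SVP in the gas phase and a barrier is counted from the separated molecules, unless something else is named. On the order of the two members, the blind forecast that the ethyl member would have the lower barrier does not hold: the barrier in electronic energy above the separated molecules at ωB97M-V/def2-TZVP//B3LYP-D3(BJ)/def2-SVP in the gas phase for the ethyl member, 0.2 kcal/mol, is higher than that for the (methoxycarbonyl)methyl member, -1.1 kcal/mol. The blind forecast of 1.2 kcal/mol for the gap by which the ethyl member would lie below the other, both barriers taken in electronic energy above the separated molecules at ωB97M-V/def2-TZVP//B3LYP-D3(BJ)/def2-SVP in the gas phase, came out 2.5 kcal/mol too large.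

How do the two barriers stand side by side? In the computed energies, the barrier in electronic energy above the separated molecules at ωB97M-V/def2-TZVP//B3LYP-D3(BJ)/def2-SVP in the gas phase of the (methoxycarbonyl)methyl member lies 1.3 kcal/mol below that of the ethyl member.

What do the new bonds look like at each transition state? The varied group is next to C3, and at that end of the dipole, C3-C2 at the transition state of the (methoxycarbonyl)methyl member, 2.22 Å, is longer than that bond at the transition state of the ethyl member, 2.18 Å. At the oxygen end, O6-C7 at the transition state of the ethyl member, 1.94 Å, is longer than that bond at the transition state of the (methoxycarbonyl)methyl member, 1.90 Å.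

How far has each bond come? Bond orders are Wiberg bond orders in the IAO basis, at B3LYP-D3(BJ)/def2-SVP. In these terms, the two members are about the same in the share of its change in bond order that C3-C2 has made and the share of its change in bond order that O6-C7 has made, all at the transition state. The transition state is early in both members.

Where does the step end? At the product side, the reaction energy in electronic energy between the separate, relaxed molecules of the two sides at ωB97M-V/def2-TZVP//B3LYP-D3(BJ)/def2-SVP in the gas phase for the ethyl member, -39.0 kcal/mol, and that for the (methoxycarbonyl)methyl member, -39.6 kcal/mol, are about the same.

The two members also have a second pair of barriers, and the barrier in electronic energy above the separated molecules at B3LYP-D3(BJ)/def2-SVP in the gas phase for the (methoxycarbonyl)methyl member, -7.9 kcal/mol, is lower than that for the ethyl member, -5.4 kcal/mol.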